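Phenyl member: `CO[C:5]([O:6][CH2:4][C:8](c1ccccc1)=[CH2:3])=[S:2]>>CO[C:5](=[O:6])[S:2][CH2:3][C:8](c1ccccc1)=[CH2:4]`. Ethoxycarbonyl member: `CCOC(=O)[C:8](=[CH2:3])[CH2:4][O:6][C:5](OC)=[S:2]>>CCOC(=O)[C:8]([CH2:3][S:2][C:5](OC)=[O:6])=[CH2:4]`. Read from left to right, both reactions drawn here are of one class: each is a [3,3] rearrangement of an O-allylic thiono compound to the S-allylic thiolo compound, drawn as one step.

The two structures differ at one position: C8 bears a phenyl group in the phenyl member and an ethoxycarbonyl group in the ethoxycarbonyl member. Each reactant has a carbon, C5, that carries a methoxy group, a double bond to S2 and a single bond to O6. O6 is bonded to the methylene carbon C4, C4 to C8, and C8 by a double bond to the terminal methylene carbon C3. The atoms S2, C5, O6, C4, C8 and C3 are linked in that order. In both members S2-C3 forms and O6-C4 breaks. Along the same chain, C5-O6 rises to a double bond, S2-C5 drops to a single bond, C4-C8 rises to a double bond and C8-C3 drops to a single bond. The changed group stands on C8, an atom that neither gains nor loses a bond partner; C8 is next to C3, which gains S2, and next to C4, which loses O6. In each product, C5 carries the methoxy group, a double bond to O6 and a single bond to S2. S2 is bonded to C3, C3 to C8, and C8 by a double bond to C4, which is now the terminal methylene carbon. The phenyl group or the ethoxycarbonyl group remains on C8.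

Both media use one set of geometries, optimised in the gas phase; all barriers here are electronic energies from one level, B3LYP-D3(BJ)/def2-SVP; both members' barriers are counted from the reactant at its lowest located minimum; which barrier is the lower is said only for gaps over 1.0 kcal/mol. In the gas phase the calculation gives 23.7 kcal/mol for the phenyl member and 21.6 kcal/mol for the ethoxycarbonyl member; the gap is 2.1 kcal/mol, and the lower barrier is the ethoxycarbonyl member's. In a conductor-like polarizable continuum model of toluene, the phenyl member has a barrier of 23.4 kcal/mol and the ethoxycarbonyl member one of 21.3 kcal/mol; the gap is 2.1 kcal/mol, and the lower barrier is the ethoxycarbonyl member's. The change from the gas phase to the conductor-like model of toluene moves the phenyl member's barrier by -0.3 kcal/mol and the ethoxycarbonyl member's by -0.3 kcal/mol: taken as the ethoxycarbonyl member's barrier less the phenyl member's, the gap is -2.1 kcal/mol before the change and after, the same to the tenth. Among 155 counted pairs that 135 reactions of the class form, the median size of a barrier's move is 0.9 kcal/mol, that of a gap's move 0.3 kcal/mol; 0.7 kcal/mol or less is the move of eight gaps in ten; among the 83 pairs with a called gap in the gas phase the order is the same in the conductor-like model of toluene for 76, the other way round for none and too close to call for 7; the count takes in this pair too. Where a further pair of the class comes in, the estimate of the gap in the conductor-like model of toluene is the gap in the gas phase, to within 0.7 kcal/mol in eight cases of ten; the barriers themselves move at least twice as far: 0.9 kcal/mol in the median against 0.3 kcal/mol; these numbers leave aside how near the continuum model comes to the truth. For this pair the gap's move is 0.0 kcal/mol: within the 0.7 kcal/mol that covers eight cases of ten; the order of the two holds, with the ethoxycarbonyl member the lower in the gas phase as in the conductor-like model of toluene.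

How often such an estimate holds was counted on some computed cases of the class; for further cases it may hold less often.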